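The ring in which the bonds change at the transition state of `C[C:1](=[CH2:4])[C:9](C)=[O:7].C1[CH:3]=[CH:8]1>>C[C:1]1=[C:9](C)[O:7][C@@H:8]2C[C@@H:3]2[CH2:4]1` has six atoms: C4, C1, C9, O7, C8 and C3. Four of them, O7, C9, C1 and C4, form an unbroken chain in the ketone `[CH2:4]=[C:1](C)[C:9](C)=[O:7]`: a carbon-oxygen double bond joined through a single bond to a carbon-carbon double bond. The other two, C3 and C8, are the doubly bonded carbons of the cyclopropene `[CH:8]1=[CH:3]C1`, whose third ring atom is an unlabelled methylene group. Each end of the chain has one carbon of the cyclopropene as its partner: the methylene end C4 meets C3, and the oxygen O7 meets C8. C4-C3 forms and O7-C8 forms, so the ends of the chain are tied to the cyclopropene and a ring closes. The bonds inside the chain then have to be redrawn. C4-C1 drops to a single bond, C9-O7 drops to a single bond, and C1-C9 rises to a double bond. In the cyclopropene, C3-C8 drops to a single bond, and C3 and C8 remain bonded to each other. The bonds to the unlabelled methylene group stay as they are, and the three-membered ring is still present in `C[C:1]1=[C:9](C)[O:7][C@@H:8]2C[C@@H:3]2[CH2:4]1`. The two methyl groups stay on C1 and C9, now the carbons of the ring double bond. O7 links C9 to C8 as the oxygen of a cyclic enol ether, and C4 ends as a methylene group between C1 and C3. The saddle point discussed here is exo. How high does the calculation place it?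

Energies are electronic, at B3LYP-D3(BJ)/def2-SVP; the barrier is counted from the complex of the two partners; each number in a solvent rests on single points at the gas-phase geometries and is set against the gas phase; 0.5 kcal/mol or less counts as about the same. The calculation finds a barrier of 14.7 kcal/mol in the gas phase for this exo saddle point. In acetonitrile the conductor-like model raises the barrier by 1.3 kcal/mol and SMD raises it by 1.3 kcal/mol. In toluene the conductor-like model raises the barrier by 0.7 kcal/mol and SMD raises it by 0.5 kcal/mol: the second counts as about the same as in the gas phase. Of the two solvents in the conductor-like model, acetonitrile gives the higher barrier, by 0.6 kcal/mol. The charges are IAO charges. The labelled atoms are, as drawn, the methylene carbon C4, the methyl-bearing carbons C1 and C9, the carbonyl oxygen O7 and the doubly bonded carbons C3 and C8 of the cyclopropene; at them C4-C3 and O7-C8 form, C1-C9 rises to a double bond, and C4-C1, C9-O7 and C3-C8 each drop to a single bond. Signs aside, the labelled atoms bear about as much charge at the transition state as at the reactant end of the path. Of every 100 steps computed alike whose labelled atoms bear about as much charge, signs aside, at the transition state, acetonitrile in the conductor-like model lowers the barrier in 51, leaves it about the same in 33 and raises it in 16: this step is one of the 16 with the higher barrier; in SMD acetonitrile raises this step's barrier.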